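The bonds to be made and broken are read off the drawn reaction, `COc1ccc(N(C)c2nn[n:8]c3ccccc23)cc1.C=C[CH2:2][Br:6]>>C=C[CH2:2][n+:8]1nnc(N(C)c2ccc(OC)cc2)c2ccccc21.[Br-:6]`: N8-C2 forms and C2-Br6 breaks. The drawing shows a substitution of halide by a pyridine-type nitrogen. The substrate carries three adjacent nitrogens in a six-membered ring, and that ring is fused to a benzene ring. N8 is the nitrogen of that row bonded to a carbon of the fusion. The carbon at the other terminus of the row carries an amino nitrogen with a methyl group and a methoxy-substituted phenyl ring. In the product N8 bears the allyl group through C2 and a formal positive charge, and Br6 stands apart as bromide.

How high is the barrier of this step? Which kind of energy does the number belong to, and from what is it counted? To fix terms, the zero is the separated molecules, in gas-phase electronic energy, where nothing else is named. OrbMol v2 (a neural network potential) supplied the coordinates and energies. On this convention this step carries a barrier that comes to 26.3 kcal/mol above the separate molecules, in electronic energy. The path started from a single initial conformer.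

Bare electronic energy is one kind of energy among others, and the next kind to examine is free energy. In the treatment of low modes after Grimme, the entropy of each vibration lies between that of a harmonic oscillator and that of a free rotor, closer to the rotor the softer the vibration, while zero-point energy and enthalpy stay harmonic. In this step, free energy (298 K and 1 atm, low modes treated after Grimme) in place of electronic energy lifts the barrier counted from the isolated molecules by 14.0 kcal/mol. The same saddle point then carries a barrier that comes to 40.3 kcal/mol above the separate molecules, in free energy.

What does the number become when the count begins with the two partners side by side? The saddle point now carries a barrier that comes to 35.2 kcal/mol above the complex of the two partners, in electronic energy. Between the two counts, from the partners' complex the electronic barrier is 8.9 kcal/mol higher than from the separated molecules. The free-energy counterpart is a barrier that comes to 35.5 kcal/mol above the complex of the two partners, in free energy. The potential aims to copy ωB97M-V/def2-TZVPD.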